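`FC(F)(F)O[C@H:2]1[CH2:4][C:5](c2ccccc2)=[N:7]1>>FC(F)(F)O/[CH:2]=[N:7]/[C:5](c1ccccc1)=[CH2:4]`

`c1ccc([C:5]2=[N:7][C@H:2](c3ccccc3)[CH2:4]2)cc1>>c1ccc([C:5](/[N:7]=[CH:2]/c2ccccc2)=[CH2:4])cc1`

The two reactions drawn here belong to one class: read from left to right, each is a four-electron ring opening of a 1-azetine.

What stays the same in both reactions is the ring and the bond that opens it. Each starting molecule is a four-membered ring of three carbons and one nitrogen, with one carbon-nitrogen double bond inside the ring. Reading round it, C5 carries a phenyl group and is double-bonded to N7; N7 is singly bonded to C2; C2 carries one hydrogen and the group that varies; C4 is a methylene carbon bonded to both C2 and C5.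

In the trifluoromethoxy member and the phenyl member alike, C4-C2 breaks, and no new bond forms between atoms that were apart. Along the same ring atoms, C4-C5 rises to a double bond, N7-C2 rises to a double bond and C5-N7 drops to a single bond.

The one group that changes sits on C2, directly on an atom that loses a bond. The trifluoromethoxy member has a trifluoromethoxy group there, joined through its oxygen; the phenyl member has a second phenyl group there, joined through carbon.

Both products are open chains. A methylene end, C4, is double-bonded to C5, which still carries its phenyl group. N7 is singly bonded to C5 and double-bonded to C2. C2 stands at the other end of the chain with its hydrogen and its group, trifluoromethoxy in one product and phenyl in the other.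

Both levels use one set of geometries, optimised at B3LYP-D3(BJ)/def2-SVP; which barrier is the lower is said only for gaps over 1.0 kcal/mol; for either member a barrier is the height above the reactant at its lowest located minimum; electronic energy and the gas phase apply to every barrier here.

The barriers at B3LYP/def2-SVP are 28.0 kcal/mol for the trifluoromethoxy member and 26.8 kcal/mol for the phenyl member; the phenyl member's is the lower by 1.2 kcal/mol.

At B3LYP-D3(BJ)/def2-SVP, the trifluoromethoxy member has a barrier of 27.1 kcal/mol and the phenyl member one of 26.8 kcal/mol: the two lie 0.3 kcal/mol apart, too close to call.

The change from B3LYP/def2-SVP to B3LYP-D3(BJ)/def2-SVP moves the trifluoromethoxy member's barrier by -0.9 kcal/mol and the phenyl member's by 0.0 kcal/mol; the phenyl member's barrier less the trifluoromethoxy member's makes a gap of -1.2 kcal/mol before the change and of -0.3 kcal/mol after, a move of 0.9 kcal/mol.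

Across 399 counted pairs of 336 reactions in this class, a single barrier moves by a median of 0.3 kcal/mol, the gap of a pair by a median of 0.2 kcal/mol, signs left aside; eight of ten gaps stay within 0.8 kcal/mol; the order that is called at B3LYP/def2-SVP, in 266 pairs, stands at B3LYP-D3(BJ)/def2-SVP in 254, is turned round in none and is too close to call in 12; the count takes in this pair too.

When a further pair of the class is taken up, the gap at B3LYP-D3(BJ)/def2-SVP is usually found within 0.8 kcal/mol of the gap at B3LYP/def2-SVP; against a gap's 0.2 kcal/mol, a barrier's own median move is 0.3 kcal/mol: more, but not twice as much; these numbers are on the change of level alone, not on how true either level is.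

Worked on this pair: a move of 0.9 kcal/mol, beyond the allowance of 0.8 kcal/mol; the phenyl member has the lower barrier at B3LYP/def2-SVP; at B3LYP-D3(BJ)/def2-SVP the two are too close to call.

How often such an estimate holds was counted on some computed cases of the class; for further cases it may hold less often.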